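Groups at the reacting atoms first, straight off the drawing of the step: `[CH:9]#[N+:5][CH2-:8].CC(=O)N(C)[C:1](C)=[CH2:2]>>CC(=O)N(C)[C@:1]1(C)[CH:9]=[N:5][CH2:8][CH2:2]1`. The ylide `[CH:9]#[N+:5][CH2-:8]` carries nothing but hydrogens on its two carbon ends. C9 is a terminal carbon with one hydrogen, triply bonded to N5. C8 is a methylene end with two hydrogens and is drawn with the formal negative charge, and N5 holds the formal positive one. The alkene `CC(=O)N(C)[C:1](C)=[CH2:2]` is the partner with the groups, all of them on one end. C2 is a methylene end with two hydrogens. C1 has no hydrogen: it bears a methyl group and an amide nitrogen. That nitrogen is unlabelled, a bystander as drawn, and it carries a methyl group and an acetyl group. So the carbonyl is attached to the nitrogen, one atom out from C1.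

As drawn, from left to right, this step is a 1,3-dipolar cycloaddition of a nitrile ylide to an alkene.

Now the pairing of the ends, read from the labels. C9-C1 forms, so the carbon with one hydrogen joins the alkene carbon that holds the methyl group and the amide nitrogen. C8-C2 forms, so the two methylene ends join each other. Those are the two new bonds of the step, and no bond breaks outright. C1-C2 drops to a single bond. The triple bond of the ylide appears as a double bond in the product, and the formal charges are gone.

The product is `CC(=O)N(C)[C@:1]1(C)[CH:9]=[N:5][CH2:8][CH2:2]1`. Its ring has five atoms, four carbons and one nitrogen. Walking round the ring from the substituted carbon: C1, C9, N5, C8, C2, and back to C1. C1 now has four neighbours other than hydrogen: the methyl group, the amide nitrogen, C9 and C2. It is drawn as a stereocentre. C9 keeps its one hydrogen and is doubly bonded to N5. C8 and C2 are neighbouring methylene groups in the ring. The acetyl and methyl groups on the amide nitrogen are the same on both sides of the arrow.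

So the question for this step: how far have the two new bonds come at the saddle point, and where does that put it among its like?

A bond's progress is the share made of its change in Wiberg bond order from end to end of the path; the energies, electronic, in the gas phase, at B3LYP-D3(BJ)/def2-SVP, count from the complex of the two partners. The step has a barrier of 12.6 kcal/mol and a reaction energy of -57.9 kcal/mol. At the saddle point C9-C1 measures 2.48 Å (bond order 0.23) and C8-C2 measures 2.36 Å (bond order 0.29). There the two forming bonds have come 27% of their way on the mean; in its class, 166 steps computed alike, the median is 23% and eight of ten lie between 17% and 27%: this step lies at the upper edge of that span, within a point of its end. Up to a reaction energy of -61.9 kcal/mol, their median, these steps make up the more downhill half, with saddle points at a median of 22%; the other half at 24%: in this class the bonds have come less far at the saddle points of the more downhill steps; this step is of the less downhill half. Its class beside two others computed alike, in the order of their median reaction energies; each gives that median and the median of how far the bonds have come at the saddle points: this step's class, 166 steps: -61.9 kcal/mol, 23%; a 1,3-dipolar cycloaddition of a nitrone to an alkene, 415 steps: -20.9 kcal/mol, 39%; a [1,5]-sigmatropic shift of a silyl group around a cyclopentadiene ring, 152 steps: +1.4 kcal/mol, 51%. Within 6 points of the median of this step's class: there lie eight of ten or more of its steps, and so much a next step of the class has to allow for; less far the more downhill that next step is. For steps of this kind the more reliable ωB97M-V/def2-TZVP puts the reaction energy about 8 kcal/mol lower than B3LYP-D3(BJ)/def2-SVP does, which would make it about -66 kcal/mol for this step. At ωB97M-V/def2-TZVP the median reaction energy for this step's class would be about -70 kcal/mol in place of -61.9 kcal/mol.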